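Question: by which four routes can `C/[CH:4]=[CH:7]/[CH:9]=[CH:1]/C#N` and `N#C/[CH:2]=[CH:6]/Cl` close to a cyclohexene, and what does the calculation say about their barriers?

Start from the bonds. The first molecule is a chain in which C4 bears the methyl group and C1 bears a cyano group, with C7 and C9 in between. The second molecule is an alkene in which C2 bears a cyano group and C6 bears the chlorine atom. A six-membered ring needs each chain terminus joined to one alkene carbon, and there are two ways to pair them. In the one pairing, C4-C2 forms and C1-C6 forms; this holds for path 2 and path 1. In the other pairing, C4-C6 forms and C1-C2 forms; this holds for path 4 and path 3. In every case C4-C7 drops to a single bond, C9-C1 drops to a single bond, and C7-C9 rises to a double bond. The alkene bond between C2 and C6 becomes a ring single bond in each product.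

Within each pairing the two routes differ by name. Path 2 is exo and gives `C[C@@H]1C=C[C@H](C#N)[C@H](Cl)[C@H]1C#N`; path 1 is endo and gives `C[C@H]1C=C[C@@H](C#N)[C@H](Cl)[C@H]1C#N`. Path 4 is exo and gives `C[C@@H]1C=C[C@H](C#N)[C@@H](C#N)[C@@H]1Cl`; path 3 is endo and gives `C[C@H]1C=C[C@@H](C#N)[C@@H](C#N)[C@@H]1Cl`. At each transition state the reacting atoms form a ring of six atoms.

Three questions are open. How long are the two new bonds at each saddle point? How high is each barrier from the common zero? What do the four reaction energies look like?

Take the geometry in turn. For the exo route of the pairing that joins the methyl-bearing carbon to the cyano-bearing alkene carbon, C1-C6 at the transition state of path 2, 2.18 Å, is shorter than C4-C2, 2.27 Å. In its endo partner, C4-C2 at the transition state of path 1, 2.22 Å, and C1-C6, 2.23 Å, are about the same. A note on terms comes in here: charges are IAO charges and bond orders are Wiberg bond orders in the IAO basis, at B3LYP-D3(BJ)/def2-SVP. By that yardstick, C1-C6 and C4-C2 are about equally far along at the transition state of path 1. Turning to the pairing that joins the methyl-bearing carbon to the chlorine-bearing carbon, C1-C2 at the transition state of path 4, 2.37 Å, is longer than C4-C6, 2.10 Å. For the endo route of that pairing, C4-C6 at the transition state of path 3, 2.15 Å, is shorter than C1-C2, 2.29 Å. As for the place of the saddle points along the way, the transition state is early in all four paths.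

The charges on the alkene carbons are worth setting side by side. The optimised saddle point of path 2 carries -0.21 e on C2 at the transition state of path 2 and -0.10 e on C6. Path 4 shows -0.19 e on C2 at the transition state of path 4 and -0.12 e on C6.

Now the energies, with the convention stated once: unless something else is named, an energy here is an electronic energy at ωB97M-V/def2-TZVP on geometries from B3LYP-D3(BJ)/def2-SVP in the gas phase, and a barrier is counted from the separated molecules. Path 2 has a 20.7 kcal/mol barrier in electronic energy above the separated molecules at ωB97M-V/def2-TZVP//B3LYP-D3(BJ)/def2-SVP in the gas phase on path 2. Path 1 comes to a 21.1 kcal/mol barrier in electronic energy above the separated molecules at ωB97M-V/def2-TZVP//B3LYP-D3(BJ)/def2-SVP in the gas phase on path 1. Changing the pairing while keeping the exo name, going from path 2 to path 4 raises the barrier in electronic energy above the separated molecules at ωB97M-V/def2-TZVP//B3LYP-D3(BJ)/def2-SVP in the gas phase by 1.1 kcal/mol, from 20.7 kcal/mol to 21.8 kcal/mol. For the remaining endo route against path 2, the barrier in electronic energy above the separated molecules at ωB97M-V/def2-TZVP//B3LYP-D3(BJ)/def2-SVP in the gas phase on path 3, 21.9 kcal/mol, is higher than that on path 2, 20.7 kcal/mol. Between the two endo routes, the barrier in electronic energy above the separated molecules at ωB97M-V/def2-TZVP//B3LYP-D3(BJ)/def2-SVP in the gas phase on path 1, 21.1 kcal/mol, and that on path 3, 21.9 kcal/mol, are about the same. Across the four routes the calculation finds a range of 1.2 kcal/mol between the lowest and the highest value of the barrier in electronic energy above the separated molecules at ωB97M-V/def2-TZVP//B3LYP-D3(BJ)/def2-SVP in the gas phase in the series.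

The products are ordered as follows: in rising order of the reaction energy in electronic energy between the separate, relaxed molecules of the two sides at ωB97M-V/def2-TZVP//B3LYP-D3(BJ)/def2-SVP in the gas phase: path 2, -40.8 kcal/mol; path 3, -39.7 kcal/mol, and path 4, -39.4 kcal/mol, and path 1, -39.2 kcal/mol, about the same.

That leaves the verdict on the two routes of the C4-C2 and C1-C6 pairing. Computed side by side, the barrier in electronic energy above the separated molecules at ωB97M-V/def2-TZVP//B3LYP-D3(BJ)/def2-SVP in the gas phase of path 2 and that of path 1 lie 0.4 kcal/mol apart, which counts as about the same. On the question of a winner, path 2 and path 1 lie too close to name a winner.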